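On seeing the two structures, the forecaster thought of a ring closure in which both new bonds would appear in a single transition state. The molecules are drawn as `CC[N+:7](=[CH2:1])[O-:9]` and `C[C:8]#[C:6]Br`, and partner A is `[CH2:1]=[N+:7]([O-:9])CC`, which bears C1, N7 and O9, and partner B is `C[C:8]#[C:6]Br`, which bears C6 and C8. C1-C8 forms and O9-C6 forms, and the product `CCN1CC(C)=C(Br)O1` holds a ring of five atoms.

Which of the two contacts would be the tighter one? The forecaster reasoned that bromine would make the carbon it sits on the electrophilic end of the triple bond. It thought that the methyl-bearing carbon would carry some excess density. The forecaster pictured the oxygen as the nucleophilic end of its molecule and the methylene carbon as the electrophilic end. The oxygen-carbon contact should then be the shorter of the two at the transition state, and the carbon-carbon contact should be the longer.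

How high would the climb be? The forecaster judged that the triple bond would be only weakly activated by its methyl group and its bromine. It expected the ethyl group on nitrogen to add some cost.

Where on the path would the transition state lie? The forecaster mistakenly reasoned that a strongly exothermic reaction should push it forward (by Hammond's postulate, exothermicity favours an earlier transition state, not a later one), yet it concluded that it would be central since the forming bonds would still be long.

Now to the geometry of the saddle point, where the reacting atoms form a ring of five atoms. The optimised structure has C1-C8 measuring 2.23 Å at the transition state. On this carbon-carbon distance, the forecast of 2.35 Å for C1-C8 was 0.12 Å too long, which counts as a hit. The other contact appears with O9-C6 measuring 2.14 Å. The forecast of 2.15 Å for O9-C6 was 0.01 Å too long, which counts as a hit.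

The height of the climb is the next question. A word on conventions: energies are given in electronic energy at ωB97M-V/def2-TZVP//B3LYP-D3(BJ)/def2-SVP in the gas phase, unless something else is named, and a barrier is counted from the separated molecules. What it costs to bend each molecule comes out as a comparison: the electronic distortion energy of partner A at B3LYP-D3(BJ)/def2-SVP in the gas phase, 10.0 kcal/mol, is smaller than that of partner B, 12.7 kcal/mol. Against these costs stands an electronic interaction energy of -12.4 kcal/mol between the two distorted partners at the transition state at B3LYP-D3(BJ)/def2-SVP in the gas phase. The end of the path is reached with a reaction energy of -53.4 kcal/mol in electronic energy between the separate, relaxed molecules of the two sides at ωB97M-V/def2-TZVP//B3LYP-D3(BJ)/def2-SVP in the gas phase. For the climb itself the calculation finds a barrier of 14.9 kcal/mol in electronic energy above the separated molecules at ωB97M-V/def2-TZVP//B3LYP-D3(BJ)/def2-SVP in the gas phase. As to that height, the blind forecast of 16.0 kcal/mol for the barrier in electronic energy above the separated molecules at ωB97M-V/def2-TZVP//B3LYP-D3(BJ)/def2-SVP in the gas phase was 1.1 kcal/mol too high, which counts as a hit.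

What remains is how far the bonds have come at the saddle point. For this, by bond order is meant the Wiberg bond order in the IAO basis, by charge the IAO charge, at B3LYP-D3(BJ)/def2-SVP. In the calculation, C1-C8 stands at 31% of its change in bond order at the transition state, and O9-C6 stands at 27% of its change in bond order. Over both, on average the two forming bonds stand at 29% of their change in bond order. Regarding the place of the saddle point on the path, the blind forecast that the transition state would be central does not hold: the transition state is early.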